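`[CH2:3]=[N+:9]=[N-:5].c1coc([C:2]#[CH:4])n1>>c1coc([C:2]2=[CH:4][CH2:3][N:9]=[N:5]2)n1`

`CC[CH:3]=[N+:9]=[N-:5].c1coc([C:2]#[CH:4])n1>>CC[C@@H:3]1[N:9]=[N:5][C:2](c2ncco2)=[CH:4]1`

The two reactions shown share their class: either one, taken from left to right as drawn, is a 1,3-dipolar cycloaddition of a diazo compound to an alkyne.

Both the hydrogen member and the ethyl member start from the same alkyne on the left-hand side. It is a terminal alkyne: C4 carries a hydrogen, and C2 carries the oxazole ring, attached through the ring carbon between oxygen and nitrogen. The partner on the left is a diazo compound in each case, with C3 double-bonded to N9 and N9 double-bonded to N5, a plus charge drawn on N9 and a minus charge on N5. The right-hand side of each reaction is a single molecule, built around a five-membered ring of C2, C4, C3, N9 and N5. Two bonds are new there: C3-C4 and N5-C2. The triple bond C4-C2 of the alkyne is now a double bond, C3-N9 drops to a single bond, and the two formal charges are gone. The changed group sits on C3, itself an atom whose bonds change, and it sits there on both sides of the reaction: the hydrogen member has two hydrogens on C3, the ethyl member one hydrogen and the ethyl group.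

Right-hand side less left-hand side, taken between the separate, relaxed molecules of the two sides: that is either member's reaction energy; reaction energies are ranked with their signs, the more negative being the lower, and not ranked at 1.0 kcal/mol or less apart; the reaction energies compared come from the single level B3LYP-D3(BJ)/def2-SVP, for the gas phase; the same structures, optimised at B3LYP-D3(BJ)/def2-SVP, are used for both kinds of energy, and the harmonic frequencies come from that level; free energy is meant at 298.15 K, with each molecule as an ideal gas at 1 atm; both reactions join two molecules into one; the entropy lost with the free motion of two molecules enters only the free energy, with a plus sign.

In electronic energy the reaction energy of the hydrogen member is -57.3 kcal/mol and that of the ethyl member -59.2 kcal/mol: the ethyl member is lower in reaction energy by 1.9 kcal/mol.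

The hydrogen member's reaction energy in free energy amounts to -40.0 kcal/mol, the ethyl member's to -40.7 kcal/mol: a difference of 0.7 kcal/mol, too close to call.

The difference, the ethyl member's reaction energy less the hydrogen member's, is what a formal exchange would cost or give: the ethyl member's reaction forwards together with the hydrogen member's backwards.

From electronic energy to free energy, +17.3 kcal/mol is the shift of the hydrogen member's reaction energy and +18.5 kcal/mol that of the ethyl member's; that takes the difference from -1.9 kcal/mol to -0.7 kcal/mol: a change of 1.2 kcal/mol.

For this class the count runs over 329 pairs, which draw on 315 reactions: this change of the kind of energy shifts a reaction energy by 17.5 kcal/mol and the difference within a pair by 0.5 kcal/mol, median sizes; in eight pairs out of ten the difference changes by at most 1.3 kcal/mol; of 261 pairs with a lower member in electronic energy, that member is still the lower in free energy in 231, the other one in none, and the call is too close in 30; this pair was itself counted.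

On a further pair from this class, no correction is applied: the difference in electronic energy is taken over in free energy, and eight times out of ten that misses by 1.3 kcal/mol or less; the lower member stays the lower in 231 of 261 pairs that can be ranked; for a single reaction energy the median shift is 17.5 kcal/mol, two times the difference's 0.5 kcal/mol or more; the accuracy of the harmonic treatment is not what these counts test.

In this pair the difference changes by 1.2 kcal/mol, within the rule's 1.3 kcal/mol; in electronic energy the lower reaction energy belongs to the ethyl member; in free energy the call is too close.

How often such an estimate holds was counted on some computed cases of the class; for further cases it may hold less often.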